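`COC(=O)[C:1]#[N+:6][S-:4].c1coc([C:3]2=[CH:5]CCC2)n1`

What happens, bond by bond, when this nitrile sulfide meets a cyclopentene that carries an oxazole ring?

Let us take it slowly and start with the drawing. On the nitrile sulfide, C1 carries the methyl ester group and is joined to N6, which in turn is joined to S4. N6 bears a positive formal charge and S4 a negative one. On the other partner, C3 carries the oxazole ring, attached through the carbon that stands between the ring oxygen and the ring nitrogen. C5, its neighbour across the double bond, carries one hydrogen. That alkene belongs to a five-membered ring, closed by three methylene groups. The two ends of the nitrile sulfide are C1 and S4, and the two ends of the alkene are C3 and C5.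

Here is the step as drawn: `COC(=O)[C:1]#[N+:6][S-:4].c1coc([C:3]2=[CH:5]CCC2)n1>>COC(=O)[C:1]1=[N:6][S:4][C@@H:5]2CCC[C@:3]12c1ncco1`. As drawn, from left to right, this step is a 1,3-dipolar cycloaddition of a nitrile sulfide to an alkene.

Compare the two sides and you can list what changes. C1-C3 is a new bond, and S4-C5 is a new bond. C3-C5 drops to a single bond. C1-N6 is drawn triple on the left and double on the right. The product as drawn carries two five-membered rings that share one bond. C3 ends with four carbon neighbours: C1, C5, a ring methylene carbon and the oxazole carbon. S4 stands between N6 and C5.

The drawing leaves the energies and the timing open, so now we turn to the calculation. For everything that comes next, energies are given in electronic energy at B3LYP-D3(BJ)/def2-SVP in the gas phase, unless something else is named, and a barrier is counted from the complex of the two partners. Note also that the bond orders are of Wiberg's kind, in the IAO basis.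

Look at the pairs C1 and C3, and S4 and C5: at 1% of the stretch of the path in which the bonds change the electronic energy at B3LYP-D3(BJ)/def2-SVP in the gas phase is 6.8 kcal/mol above the complex of the two partners, with C1-C3 at 2.69 Å (bond order 0.04), S4-C5 at 2.90 Å (0.07).

Where does the transition state lie? In the calculation, the transition state lies at 36% of the stretch of the path in which the bonds change. The climb to it comes out as a 13.6 kcal/mol barrier in electronic energy above the complex of the two partners at B3LYP-D3(BJ)/def2-SVP in the gas phase. Beside it stands a 14.5 kcal/mol barrier in electronic energy above the complex of the two partners at ωB97M-V/def2-TZVP//B3LYP-D3(BJ)/def2-SVP in the gas phase. Judged by how far the bond changes have come, the transition state is early.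

Do C1-C3 and S4-C5 change together or one after the other? At the transition state, S4-C5 and C1-C3 are about equally far along. For the two new bonds, S4-C5 is half changed at 49% of the stretch of the path in which the bonds change, and C1-C3 is half changed at 51% of that stretch. The path runs in one stage.

Now take C1-C3 and S4-C5 once more: at 51% of the stretch of the path in which the bonds change the electronic energy at B3LYP-D3(BJ)/def2-SVP in the gas phase is 11.2 kcal/mol above the complex of the two partners, with C1-C3 at 2.08 Å (bond order 0.47), S4-C5 at 2.51 Å (0.50).

The point at 51% of that stretch is not the path's end: its energy stands 44.1 kcal/mol above the minimum at the product end of the path. For the step as a whole, the calculation gives a -32.9 kcal/mol reaction energy in electronic energy between the minima at the two ends of the path at B3LYP-D3(BJ)/def2-SVP in the gas phase. For steps much like this one the more reliable ωB97M-V/def2-TZVP puts the reaction energy about 11 kcal/mol lower than B3LYP-D3(BJ)/def2-SVP does, which would make it about -44 kcal/mol for this step.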